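At the reactant end of the path every bond is still as drawn on the left of this scheme: `[CH2:1]=[S+:3][O-:7].CCC(=O)/[CH:6]=[CH:5]\C>>CCC(=O)[C@@H:6]1[O:7][S:3][CH2:1][C@@H:5]1C`. The step drawn here, read from left to right, is a 1,3-dipolar cycloaddition of a sulfine (a thiocarbonyl oxide) to an alkene.

The sulfine, `[CH2:1]=[S+:3][O-:7]`, is a chain of three heavy atoms. The methylene carbon C1 is doubly bonded to the sulfur S3, and S3 is singly bonded to the oxygen O7. As drawn, S3 carries a formal positive charge and O7 a formal negative charge, while C1 bears two hydrogens and no other group. The alkene, `CCC(=O)/[CH:6]=[CH:5]\C`, has its double bond between C5 and C6, and each of these carbons bears one hydrogen and one other group. On C5 sits a methyl group. On C6 sits the carbonyl carbon of a ketone, whose other side carries an ethyl group. The methyl group and the ketone group are drawn cis across the double bond.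

The two ends of the sulfine chain meet the two alkene carbons. C1 bonds to C5, the carbon with the methyl group, and O7 bonds to C6, the carbon with the ketone group. Thus two bonds form, C1-C5 and O7-C6, and none breaks outright. C1-S3 drops to a single bond, and C5-C6 drops to a single bond. S3-O7 is drawn as a single bond on both sides of the scheme, and the formal charges on S3 and O7 are gone on the right.

The product, `CCC(=O)[C@@H:6]1[O:7][S:3][CH2:1][C@@H:5]1C`, holds one ring of five atoms, running C1, S3, O7, C6, C5 and back to C1. In that ring the sulfur has single bonds to C1 and O7, and C1 remains a methylene carbon between S3 and C5. C5 bears the methyl group and a hydrogen, and C6 bears the ketone group and a hydrogen; both are stereocentres as drawn. The ketone carbonyl and its ethyl group stand outside the ring, unchanged. The reacting atoms form a ring of five atoms at the saddle point, and the transition state is exo, with the ketone carbonyl s-cis to the reacting C5-C6 double bond.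

Counted from the complex of the two partners, the energies are electronic, at B3LYP-D3(BJ)/def2-SVP in the gas phase; how far a bond has come is measured by the share made of its change in Wiberg bond order from end to end of the path. 17.3 kcal/mol is the barrier, -32.3 kcal/mol the reaction energy. The saddle point has C1-C5 at 2.04 Å (bond order 0.48) and O7-C6 at 2.42 Å (bond order 0.24). The 299 steps of its class, computed alike, have a median of 37% for how far the two forming bonds have come at the saddle point, and eight of ten lie between 33% and 39%; here it is 37% on the mean: this step lies inside that span. Halved at the median of their reaction energies, -30.6 kcal/mol, these steps show a median of 36% at the saddle points of the more downhill half and of 38% in the other half: in this class the bonds have come less far at the saddle points of the more downhill steps; this step is of the more downhill half. Beside two other classes computed alike, from the most downhill on, each with its median reaction energy and the median of how far the bonds have come at its saddle points: a retro-Diels-Alder loss of dinitrogen from a 3,6-dihydropyridazine to a diene, 274 steps: -31.5 kcal/mol, 38%; this step's class, 299 steps: -30.6 kcal/mol, 37%; a loss of carbon monoxide from a furan-2,3-dione to an alpha-oxoketene, 158 steps: +18.8 kcal/mol, 69%. Within 4 points of the median of this step's class: there lie eight of ten or more of its steps, and so much a next step of the class has to allow for; less far the more downhill that next step is. A basis as small as def2-SVP describes oxidised sulfur poorly. With the geometries unchanged, a better level, ωB97M-V/def2-TZVP, gives this step a barrier of 26.0 kcal/mol and a reaction energy of -26.7 kcal/mol. At ωB97M-V/def2-TZVP the median reaction energy for this step's class would be about -27 kcal/mol in place of -30.6 kcal/mol.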